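`C=C[C:1]#[N+:9][O-:8].CO/[CH:6]=[CH:2]/[N+](=O)[O-]`

Two bonds have to be made: C1-C6 forms and O8-C2 forms. In the same step, C1-N9 drops from a triple to a double bond and C6-C2 drops to a single bond.

The two molecules are a nitrile oxide, `C=C[C:1]#[N+:9][O-:8]`, and a nitroalkene, `CO/[CH:6]=[CH:2]/[N+](=O)[O-]`. In the nitrile oxide, C1 is triple-bonded to N9, and N9 is singly bonded to O8. N9 carries a formal positive charge and O8 a formal negative one. C1 has one further substituent, a vinyl group, and the carbon-carbon double bond of that group is drawn unchanged from start to finish.

The nitroalkene is a two-carbon alkene with a substituent at each end. C6 carries a methoxy group, attached through its oxygen, and one hydrogen. C2 carries a nitro group, attached through its nitrogen, and one hydrogen. As drawn, the methoxy and nitro groups stand on opposite sides of the double bond.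

In the product, `C=C[C:1]1=[N:9][O:8][C@H:2]([N+](=O)[O-])[C@H:6]1OC`, the atoms C1, N9, O8, C2 and C6 make up one five-membered ring. N9 and O8 are neighbours in this ring, and neither carries a formal charge any more. The vinyl group stays on C1, outside the ring. The methoxy group stays on C6, which is now a ring carbon lying between C1 and C2. The nitro group stays on C2, the ring carbon attached to O8, and it keeps its own formal charges. Each of these two ring carbons still has its hydrogen, and both are drawn as stereocentres.

A card of this reaction's class is counted over 40 reactions that we have computed ourselves, each with a path that joins its two ends; each is, as drawn, a 1,3-dipolar cycloaddition of a nitrile oxide to an alkene; all of them pair a nitrile oxide with an (E)-1,2-disubstituted alkene, come from parent structures in which the group on the nitrile oxide's carbon and the (E) group on the beta carbon of the nitroalkene are varied, and have 10 to 12 non-hydrogen atoms in all. Energies are electronic energies at ωB97M-V/def2-TZVP//B3LYP-D3(BJ)/def2-SVP in the gas phase; a barrier counts from the separated molecules. The card's median barrier is 12.3 kcal/mol, and eight of ten of its barriers lie between 8.7 kcal/mol and 15.9 kcal/mol. Tried on its own members, each left out in turn, the median of the others misses the calculated barrier by 3.2 kcal/mol on the mean; 22% of these estimates lie within two kcal/mol. For this reaction the estimate, the median of the other members, is 11.7 kcal/mol. The barrier from the calculation itself is 17.5 kcal/mol. Among the card's barriers this one lies over the upper end of the span that holds eight of ten. The estimate came out 5.8 kcal/mol too low, a miss larger than the card's mean error of 3.2 kcal/mol. At the saddle point, C1-C6 measures 2.09 Å to 2.25 Å in eight of ten of the card's reactions, 2.19 Å by the card's estimate and 2.04 Å in the calculation; O8-C2 measures 2.24 Å to 2.38 Å in eight of ten of the card's reactions, 2.31 Å by the card's estimate and 2.27 Å in the calculation. By how far its bonds have changed, this is an early transition state.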